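`Cl[C:6]#[N+:9][N-:5]c1ccccc1.Fc1c(F)c(F)c([C:1]#[CH:4])c(F)c1F`

What does replacing the pentafluorophenyl group on C1 by a 4-chlorophenyl group do to the step that joins a terminal alkyne to `Cl[C:6]#[N+:9][N-:5]c1ccccc1`?

Both reactions keep this same partner, with chlorine on C6 and a phenyl ring on N5, and both keep the hydrogen on the alkyne carbon C4. The pentafluorophenyl reaction as drawn is `Cl[C:6]#[N+:9][N-:5]c1ccccc1.Fc1c(F)c(F)c([C:1]#[CH:4])c(F)c1F>>Fc1c(F)c(F)c(-[c:1]2[n:5](-c3ccccc3)[n:9][c:6](Cl)[cH:4]2)c(F)c1F`. The 4-chlorophenyl member starts from `[CH:4]#[C:1]c1ccc(Cl)cc1` in place of `[CH:4]#[C:1]c1c(F)c(F)c(F)c(F)c1F`. In each reaction two bonds form, C6-C4 and N5-C1. The product is a ring of five atoms with two adjacent nitrogens, and it carries the varied group on the carbon bonded to the nitrogen that bears phenyl.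

The varied group sits directly on C1, and C1 is one end of a bond that forms, N5-C1. C4, the other alkyne carbon, stands next to it and is one end of C6-C4. The open questions are these. How high is the barrier in each member? What happens at N5-C1, the bond on the substituted carbon? Does the exchange reach C6-C4 as well? Where does each step end?

What follows is electronic energy at ωB97M-V/def2-TZVP on geometries from B3LYP-D3(BJ)/def2-SVP in the gas phase wherever nothing else is named, with each barrier counted from the separated molecules. For the barrier itself, from the pentafluorophenyl member to the 4-chlorophenyl member the barrier in electronic energy above the separated molecules at ωB97M-V/def2-TZVP//B3LYP-D3(BJ)/def2-SVP in the gas phase goes up by 1.5 kcal/mol, from 1.2 kcal/mol to 2.7 kcal/mol.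

Now to the two transition states, starting at the substituted carbon, where the group was exchanged. Here N5-C1 at the transition state of the 4-chlorophenyl member, 2.81 Å, is shorter than that bond at the transition state of the pentafluorophenyl member, 2.85 Å. The bond at the alkyne carbon bearing hydrogen is the next to examine, and the optimised structures show C6-C4 at 2.27 Å at the transition state of the pentafluorophenyl member and C6-C4 at 2.30 Å at the transition state of the 4-chlorophenyl member.

From lengths the answer turns to bond orders: the bond orders are of Wiberg's kind, in the IAO basis, at B3LYP-D3(BJ)/def2-SVP. On that count, the two members are about the same in the mean share of their change in bond order that the two forming bonds have made and the synchronicity, all at the transition state. As for the place of the saddle point along the path, the transition state is early in both members.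

At the end of the step, where the new ring stands complete, the reaction energy in electronic energy between the separate, relaxed molecules of the two sides at ωB97M-V/def2-TZVP//B3LYP-D3(BJ)/def2-SVP in the gas phase for the pentafluorophenyl member, -116.6 kcal/mol, and that for the 4-chlorophenyl member, -116.1 kcal/mol, are about the same. A second reading of the two barriers closes the answer: the barrier in electronic energy above the separated molecules at B3LYP-D3(BJ)/def2-SVP in the gas phase for the 4-chlorophenyl member, -3.3 kcal/mol, is higher than that for the pentafluorophenyl member, -5.5 kcal/mol.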